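In `FC(F)[CH2:4][OH:5].CC(C)CC[CH:3]=[O:1]>>FC(F)[CH:4]=[O:5].CC(C)CC[CH2:3][OH:1]` the bonds to be made are H4-C3 and H5-O1, and the bonds to be broken are H4-C4 and O5-H5. As drawn, from left to right, this step is an uncatalysed transfer of two hydrogens from an alcohol to a carbonyl group. Both hydrogens start on the alcohol `[OH:5][CH2:4]C(F)F`: H4 sits on C4, the carbon next to the difluoromethyl group, and H5 sits on O5. Their destination is the aldehyde `CC(C)CC[CH:3]=[O:1]`, where H4 goes to the carbonyl carbon C3 and H5 to the carbonyl oxygen O1. C4-O5 rises to a double bond in `O=CC(F)F`, and C3-O1 drops to a single bond in `CC(C)CCCO`. Each side of the equation holds one alcohol and one aldehyde.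

The saddle point and the minima on both sides were optimised at B3LYP-D3(BJ)/def2-SVP in gas phase, and every other level in this account is a single point on those geometries. How high does the saddle point lie above the separated molecules? How far does that number differ from level to level? And what does the reaction energy come to at each level?

Here the level is B3LYP-D3(BJ)/def2-SVP in the gas phase, energies are told in electronic energy and a barrier is measured from the separated molecules, save where something else is named. The calculation finds a barrier of 24.3 kcal/mol above the separated molecules, in electronic energy at B3LYP-D3(BJ)/def2-SVP in the gas phase. The first single point yields a barrier of 27.3 kcal/mol above the separated molecules, in electronic energy at B3LYP-D3(BJ)/6-31G(d)//B3LYP-D3(BJ)/def2-SVP in the gas phase. The second single point yields a barrier of 27.9 kcal/mol above the separated molecules, in electronic energy at ωB97X-D/def2-SVP//B3LYP-D3(BJ)/def2-SVP in the gas phase. The third single point yields a barrier of 31.5 kcal/mol above the separated molecules, in electronic energy at ωB97X-D/def2-TZVP//B3LYP-D3(BJ)/def2-SVP in the gas phase.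

Now the reaction energies, taken in the same sequence of levels. The optimisation level assigns the step a 9.7 kcal/mol reaction energy between the separate, relaxed molecules of the two sides, in electronic energy at B3LYP-D3(BJ)/def2-SVP in the gas phase. The first single point assigns it a 9.6 kcal/mol reaction energy between the separate, relaxed molecules of the two sides, in electronic energy at B3LYP-D3(BJ)/6-31G(d)//B3LYP-D3(BJ)/def2-SVP in the gas phase. The second single point assigns it a 9.7 kcal/mol reaction energy between the separate, relaxed molecules of the two sides, in electronic energy at ωB97X-D/def2-SVP//B3LYP-D3(BJ)/def2-SVP in the gas phase. The third single point assigns it a 9.1 kcal/mol reaction energy between the separate, relaxed molecules of the two sides, in electronic energy at ωB97X-D/def2-TZVP//B3LYP-D3(BJ)/def2-SVP in the gas phase.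

What remains is the size of each shift, set against the level at which the geometries were found. From B3LYP-D3(BJ)/def2-SVP to B3LYP-D3(BJ)/6-31G(d)//B3LYP-D3(BJ)/def2-SVP the barrier, counted from the separated molecules, rises by 3.0 kcal/mol; both barriers are in electronic energy in the gas phase. For the second single point, from B3LYP-D3(BJ)/def2-SVP to ωB97X-D/def2-SVP//B3LYP-D3(BJ)/def2-SVP the barrier, counted from the separated molecules, rises by 3.6 kcal/mol; both barriers are in electronic energy in the gas phase. For the third single point, from B3LYP-D3(BJ)/def2-SVP to ωB97X-D/def2-TZVP//B3LYP-D3(BJ)/def2-SVP the barrier, counted from the separated molecules, rises by 7.2 kcal/mol; both barriers are in electronic energy in the gas phase.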